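Bonds to make and break in `COc1ccc([N:5]=[N+:7]=[N-:4])cc1.O=[N+]([O-])[CH:2]=[CH2:8]>>COc1ccc([N:5]2[N:7]=[N:4][C@@H:2]([N+](=O)[O-])[CH2:8]2)cc1`: N5-C8 and N4-C2 form, no bond is drawn as breaking outright, and C8-C2 and N5-N7 each drop to a single bond.

As drawn, from left to right, this step is a 1,3-dipolar cycloaddition of an azide to an alkene.

Reading the left side of the drawing: the azide chain runs N5, N7, N4, with N7 in the middle. N5 is attached to the aromatic ring, and the methoxy group stands para to it on that ring. N4 is the free end of the chain. As drawn, N7 carries the positive formal charge and N4 the negative one. In the alkene, C2 carries the nitro group and has one hydrogen, while C8 is the methylene end. So the chain ends go onto the alkene carbons this way round: N5 to C8, N4 to C2. N7 gets no new bond to carbon. C8 and C2 remain neighbours, and the two ends of the azide chain become tied to each other through them.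

The product has a five-membered ring of three nitrogens and two carbons. The nitro group and the methoxyphenyl group come through as they stand, the first on C2 and the second on N5.

Conventions for everything below: the level is B3LYP-D3(BJ)/def2-SVP in the gas phase, the energies are given in electronic energy and a barrier is counted from the complex of the two partners, unless something else is named. Also, bond orders are Wiberg bond orders in the IAO basis.

Take N5 with C8 and N4 with C2: in the calculation, the point at 4% of the stretch of the path in which the bonds change has an electronic energy at B3LYP-D3(BJ)/def2-SVP in the gas phase of 6.4 kcal/mol above the complex of the two partners, with 2.45 Å for N5-C8 (bond order 0.08), 2.64 Å for N4-C2 (0.05).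

Where does the transition state lie? The transition state comes at 46% of the stretch of the path in which the bonds change.

How far have the two forming bonds come at that saddle? The two forming bonds have made 37% of their change in bond order at the transition state, on average: by that measure (under 40% early, over 60% late) it is early; where it lies on the way, in per cent of the stretch, is another measure.

The path runs in one stage.

How high is the saddle? The climb to it comes out as a 16.0 kcal/mol barrier above the complex of the two partners, in electronic energy at B3LYP-D3(BJ)/def2-SVP in the gas phase. Beside it stands an 18.9 kcal/mol barrier above the complex of the two partners, in electronic energy at ωB97M-V/def2-TZVP//B3LYP-D3(BJ)/def2-SVP in the gas phase.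

Past the saddle, the pairs to watch are N5 with C8 and N4 with C2. The point at 73% of the stretch of the path in which the bonds change has an electronic energy at B3LYP-D3(BJ)/def2-SVP in the gas phase of 4.8 kcal/mol above the complex of the two partners, with 1.68 Å for N5-C8 (bond order 0.79), 1.93 Å for N4-C2 (0.66).

From the point at 73% of that stretch the energy has 24.6 kcal/mol yet to fall to the minimum at the product end of the path. The whole step has a reaction energy that comes to -19.8 kcal/mol between the minima at the two ends of the path, in electronic energy at B3LYP-D3(BJ)/def2-SVP in the gas phase.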